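`CC[N+:7](=[CH2:3])[O-:5].O=C1OC[CH:1]=[CH:8]1>>CC[N:7]1[CH2:3][C@@H:8]2C(=O)OC[C@@H:1]2[O:5]1`

`c1ccc([N+:7](=[CH2:3])[O-:5])cc1.O=C1OC[CH:1]=[CH:8]1>>O=C1OC[C@H:1]2[O:5][N:7](c3ccccc3)[CH2:3][C@@H:8]12`

The pair shown is made of two reactions of a single class: from left to right as drawn, a 1,3-dipolar cycloaddition of a nitrone to an alkene each time.

One swap separates the two structures: the group on N7 is ethyl in the ethyl member and phenyl in the phenyl member. Left-hand side, in each member, two molecules. One is the nitrone: N7 carries the group, a double bond to the methylene carbon C3 and a single bond to O5, with a positive formal charge on N7 and a negative one on O5. The other is a five-membered ring containing an ester group, with a double bond between C1 and C8; C8 stands next to the carbonyl carbon.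

Right-hand side, in each member, one neutral molecule with two fused five-membered rings. The new ring runs N7, C3, C8, C1, O5 and back to N7, and it shares C8-C1 with the ester ring.

New on the right, for both members: C3-C8 forms and O5-C1 forms. C3-N7 drops to a single bond, C8-C1 drops to a single bond, and the two formal charges are gone.

Note for later: on both sides the changed group sits directly on N7, an atom whose bond to C3 changes. N7 is next to C3 and O5, the atoms that take on the new bonds on the dipole's side. C8 and C1 lie two bonds from N7 on the right.

Lower means more negative or less positive, and a lower member is named only where the two differ by more than 1.0 kcal/mol; what is compared throughout is the reaction energy at B3LYP-D3(BJ)/def2-SVP in the gas phase; one definition serves both members: right-hand side less left-hand side, taken between the separate, relaxed molecules of the two sides; the same structures, optimised at B3LYP-D3(BJ)/def2-SVP, are used for both kinds of energy, and the harmonic frequencies come from that level; the zero-point-corrected energy of a molecule is its electronic energy together with what its harmonic vibrations hold at absolute zero.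

In electronic energy, -31.4 kcal/mol is computed as the reaction energy of the ethyl member, -34.9 kcal/mol as that of the phenyl member; the difference comes to 3.5 kcal/mol, and the lower value belongs to the phenyl member.

The ethyl member has a reaction energy of -27.4 kcal/mol in the zero-point-corrected energy, the phenyl member one of -30.7 kcal/mol; the two differ by 3.3 kcal/mol, with the phenyl member the lower.

The difference, the phenyl member's reaction energy less the ethyl member's, is itself a reaction energy: that of a formal exchange, the phenyl member's reaction run forwards and the ethyl member's run backwards.

From electronic energy to the zero-point-corrected energy, +4.0 kcal/mol is the shift of the ethyl member's reaction energy and +4.2 kcal/mol that of the phenyl member's; that takes the difference from -3.5 kcal/mol to -3.3 kcal/mol: a change of 0.2 kcal/mol.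

From 353 reactions of this class 286 pairs were formed and counted: a reaction energy shifts by 4.3 kcal/mol in the median, a difference by 0.2 kcal/mol (sizes only); eight in ten differences change by 0.5 kcal/mol at most; for the 195 pairs that can be ranked in electronic energy, the ranking in the zero-point-corrected energy is the same in 190, reversed in none and too close to call in 5; that count includes this pair.

Looking ahead to the next pair of this class, the difference in electronic energy is kept as the estimate in the zero-point-corrected energy, with 0.5 kcal/mol either way covering eight cases out of ten; the lower member stays the lower in 190 of 195 pairs that can be ranked; the 0.2 kcal/mol of a difference compares with 4.3 kcal/mol for a reaction energy on its own: at least double; whether the harmonic treatment is right in itself, these counts do not say.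

In this pair the difference changes by 0.2 kcal/mol, within the rule's 0.5 kcal/mol; and the phenyl member keeps the lower reaction energy from electronic energy to the zero-point-corrected energy.

How often such an estimate holds was counted on some computed cases of the class; for further cases it may hold less often.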